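`F[C:9]([CH:5]=[CH2:7])=[CH2:1].CO/[CH:6]=[CH:8]/C=O`

Let us start with the bonds. C7-C6 forms and C1-C8 forms, and these two new bonds join the ends of `F[C:9]([CH:5]=[CH2:7])=[CH2:1]` to the alkene carbons of `CO/[CH:6]=[CH:8]/C=O`. Inside the first molecule, C7-C5 drops to a single bond, C9-C1 drops to a single bond, and C5-C9 rises to a double bond. In the second molecule, C6-C8 drops to a single bond. The fluorine stays on C9, the methoxy group stays on C6 and the aldehyde group stays on C8. We draw the product as `CO[C@@H:6]1[CH2:7][CH:5]=[C:9](F)[CH2:1][C@H:8]1C=O`, a six-membered carbocycle. At the saddle point the reacting atoms form a ring of six atoms, the approach is endo, and the aldehyde carbonyl is s-cis to the C6-C8 double bond.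

Now we write the questions on the board. How high is the climb from the two molecules to this saddle point? And when one of us says "the barrier", which number is meant? Does the figure stay put when we keep the geometries and change only the way the energy is evaluated?

We need a convention to begin with, and we say it once: the level is ωB97M-V/def2-TZVP//B3LYP-D3(BJ)/def2-SVP in the gas phase and the energies are given in electronic energy, unless something else is named; a barrier is counted from the separated molecules. Under that convention the calculation finds a 24.9 kcal/mol barrier in electronic energy above the separated molecules at ωB97M-V/def2-TZVP//B3LYP-D3(BJ)/def2-SVP in the gas phase.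

That is one line on the board for one saddle point. Next we hold every structure as it is and ask what the other treatments give for the very same climb. Side by side, the barrier in electronic energy above the separated molecules in the gas phase, always with the saddle point and the minima on both sides as optimised at B3LYP-D3(BJ)/def2-SVP, comes to 18.4 kcal/mol at B3LYP-D3(BJ)/def2-SVP, 22.3 kcal/mol at M06-2X/6-311+G(d,p), 16.5 kcal/mol at PBE0-D3(BJ)/def2-SVP, 20.0 kcal/mol at PBE0-D3(BJ)/def2-TZVP and 24.9 kcal/mol at ωB97M-V/def2-TZVP.

We can also write each entry as a step away from the treatment that produced the geometries. For the first of them, going from B3LYP-D3(BJ)/def2-SVP to M06-2X/6-311+G(d,p)//B3LYP-D3(BJ)/def2-SVP, in electronic energy in the gas phase, raises the barrier, counted from the separated molecules, by 3.9 kcal/mol. Staying with the compact basis, going from B3LYP-D3(BJ)/def2-SVP to PBE0-D3(BJ)/def2-SVP//B3LYP-D3(BJ)/def2-SVP, in electronic energy in the gas phase, lowers the barrier, counted from the separated molecules, by 1.9 kcal/mol. And for the remaining one, going from B3LYP-D3(BJ)/def2-SVP to PBE0-D3(BJ)/def2-TZVP//B3LYP-D3(BJ)/def2-SVP, in electronic energy in the gas phase, raises the barrier, counted from the separated molecules, by 1.6 kcal/mol.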